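The reactant `C[C:9](=[CH:3]N/[C:6](N)=[CH:1]\O)[CH3:8]` is an open chain. C3 is a vinylic carbon that carries one hydrogen and is joined to the ring-to-be nitrogen; its double-bond partner C9 bears two methyl groups, one of them C8 with the hydrogen H8. On the other side of that nitrogen stands C6, which also holds an amino group and is doubly bonded to C1, the carbon with the hydroxyl group.

Which bonds have to change to reach `C[C:9]([CH:3]1N[C:6]1(N)[CH2:1]O)=[CH2:8]`? C6-C3 forms, and with the nitrogen that already links these two carbons a ring of three atoms closes. H8 changes its carbon: C8-H8 breaks and C1-H8 forms. Around these events the drawn double bonds are redistributed. C9-C3 drops to a single bond, C6-C1 drops to a single bond, and C8-C9 rises to a double bond, which leaves a methylene end on the side chain of the product.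

How are these changes connected in space? At the saddle point the reacting atoms C1, H8, C8, C9, C3 and C6 form a ring of six atoms, and the whole rearrangement is one reaction step.

How high is the barrier of this step, and what does the product cost against the reactant? A convention is needed before any energy is named: barriers are counted from the minimum at the reactant end of the path; unless something else is named they are given in electronic energy, in the gas phase, at B3LYP-D3(BJ)/def2-SVP. The geometries of the saddle point and of the minima on both sides were optimised there, and the other levels are single points on them.

At the geometry's own level the step has a barrier of 66.9 kcal/mol in electronic energy above the minimum at the reactant end of the path at B3LYP-D3(BJ)/def2-SVP in the gas phase. From reactant to product, the computed path has a reaction energy in electronic energy between the minima at the two ends of the path at B3LYP-D3(BJ)/def2-SVP in the gas phase that comes to 17.0 kcal/mol.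

What does the next level say of the same saddle point? There the result is a barrier of 69.9 kcal/mol in electronic energy above the minimum at the reactant end of the path at M06-2X/def2-TZVP//B3LYP-D3(BJ)/def2-SVP in the gas phase. As for the shift, set against B3LYP-D3(BJ)/def2-SVP, M06-2X/def2-TZVP//B3LYP-D3(BJ)/def2-SVP raises the barrier, counted from the minimum at the reactant end of the path, by 3.0 kcal/mol, both in electronic energy in the gas phase. The two ends of the path are separated by a reaction energy in electronic energy between the minima at the two ends of the path at M06-2X/def2-TZVP//B3LYP-D3(BJ)/def2-SVP in the gas phase that comes to 10.9 kcal/mol.

And the third level? For the two ends it yields a reaction energy in electronic energy between the minima at the two ends of the path at ωB97M-V/def2-TZVP//B3LYP-D3(BJ)/def2-SVP in the gas phase that comes to 11.5 kcal/mol. The step itself has a barrier of 70.7 kcal/mol in electronic energy above the minimum at the reactant end of the path at ωB97M-V/def2-TZVP//B3LYP-D3(BJ)/def2-SVP in the gas phase. Set against B3LYP-D3(BJ)/def2-SVP, ωB97M-V/def2-TZVP//B3LYP-D3(BJ)/def2-SVP raises the barrier, counted from the minimum at the reactant end of the path, by 3.8 kcal/mol, both in electronic energy in the gas phase.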